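`O=C(c1cc[c:6]([N:9]=[N+:3]=[N-:8])[n:4]c1)C(F)(F)F`

Look at what surrounds the reacting atoms. The ring is a pyridine, and its carbon C6 carries an azide chain of three nitrogens: N9 is bonded to C6, N3 in the middle bears the formal plus charge, and N8 at the end bears the formal minus charge. What stands next to C6 in the ring? The ring nitrogen N4. Read along the structure and you find five atoms in a row: N8, N3, N9, C6, N4. The one other substituent is a trifluoroacetyl group, on the ring carbon three bonds from C6 and two bonds from N4.

Now write the reaction out: `O=C(c1cc[c:6]([N:9]=[N+:3]=[N-:8])[n:4]c1)C(F)(F)F>>O=C(c1cc[c:6]2[n:9][n:3][n:8][n:4]2c1)C(F)(F)F`. What has happened between the two sides? Count the atoms and you see that nothing comes in and nothing leaves, so one molecule turns into an isomer of itself.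

Which bond is new? N4-N8 forms, and the row of five atoms closes. Take N4: on the left it has two neighbours, on the right three, with N8 as the new one. N8 itself has one neighbour on the left and two on the right. The product therefore holds a five-membered ring of C6, N9, N3, N8 and N4, four nitrogens and one carbon, and this ring shares C6 and N4 with the six-membered ring. Does the chain come apart anywhere? No: every link from C6 along to N8 is still there on the right. C6-N9, drawn single on the left, gains double-bond character in the product. Follow the formal charges as well: on the left N3 and N8 bear them, and on the right the drawing has none. The trifluoroacetyl group stays on its carbon throughout.

So you are looking at one ring closure at the end of a chain. How high is the saddle point between these two structures?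

No structure was relaxed in a solvent: each number there rests on single points at the gas-phase geometries and is set against the gas phase; energies are electronic, at B3LYP-D3(BJ)/def2-SVP, the barrier counted from the minimum at the reactant end of the path; 0.5 kcal/mol or less counts as about the same. For this ring closure the calculation finds a barrier of 21.1 kcal/mol in the gas phase. Acetonitrile lowers the barrier by 0.9 kcal/mol in the conductor-like model and lowers it by 1.8 kcal/mol in SMD. Toluene lowers the barrier by 0.5 kcal/mol in the conductor-like model and lowers it by 1.2 kcal/mol in SMD: the first counts as about the same as in the gas phase. Acetonitrile and toluene leave the barrier about where the other does, 0.4 kcal/mol apart, both in the conductor-like model. By charge is meant the IAO charge. The labelled atoms are C6 and N4 of the ring and N9, N3 and N8 of the azide chain, and the bonds that change at them are N4-N8, which forms, C6-N9, which gains double-bond character, N3-N9, which goes from double to aromatic in the drawing, and N3-N8, which falls in bond order. At the transition state the labelled atoms bear 0.38 e less charge, signs aside, than at the reactant end of the path. In every 100 steps computed alike whose labelled atoms bear over 0.10 e less charge, signs aside, at the transition state, acetonitrile in the conductor-like model lowers the barrier in 31, raises it in 33 and leaves it about the same in 36: this step belongs to the 31 with the lower barrier; in SMD acetonitrile lowers this step's barrier.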